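The forecaster thought first of a loss of molecular hydrogen from two carbons that are not bonded to each other. That much can be read off the drawing. The starting material `C1N[C@H:3]1[C@H:7]1[CH2:8]N1` is made of two three-membered rings, each holding one nitrogen, and the rings are joined through the bond between C3 and C7. C3 is a ring carbon of one ring and carries H3. C8 is the methylene carbon of the other ring and carries H8. C7 stands between them. In the labelled form the step is `C1N[C@H:3]1[C@@H:7]1N[CH2:8]1>>C1N[C+:3]1[C@@H:7]1N[CH-:8]1.[H][H]`. C3-H3 breaks, C8-H8 breaks, and H8-H3 forms as a new bond. The atoms H3, C3, C7, C8 and H8 make up a ring of five at the transition state. The product `[CH-:8]1N[C@H:7]1[C+:3]1CN1` is drawn with a positive charge on C3 and a negative charge on C8, and the second product is the hydrogen molecule.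

The forecaster reasoned that no new double bond between carbons could pay for the two broken bonds to hydrogen, since the two carbons are not joined. It reasoned that the product would have to carry separated charges. The forecaster judged that the nitrogen next to the positive carbon would help somewhat, and that the nitrogen next to the negative carbon would help only weakly. Separating charge with no surroundings to soften it was expected to be very costly, so the product was expected to lie high above the starting material. The forecaster concluded that the transition state should be close to the product in energy and in shape. It would therefore be late, with the two hydrogens expected to be close to their distance in the free molecule and C3-H3 expected to be stretched a long way beyond its normal length. The barrier was expected to exceed that of ordinary hydrogen eliminations that give alkenes.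

Now to the geometry of the calculation. Both bonds to hydrogen start out ordinary: the calculation gives C3-H3 measuring 1.10 Å at the reactant end of the path and C8-H8 measuring 1.10 Å. At the saddle point it finds lengths of 1.03 Å for H8-H3 and 1.60 Å for C8-H8 and 1.61 Å for C3-H3 at the transition state. The hydrogen molecule ends with H8-H3 measuring 0.77 Å at the product end of the path. The saddle point has a single imaginary frequency of 1661i cm-1, and of the stretching of the three forming and breaking bonds in the imaginary mode, H8-H3 makes up 54%.

How far have the bonds gone at that point? A word on the measures used: the bond orders are of Wiberg's kind, in the IAO basis and the charges are IAO charges, at B3LYP-D3(BJ)/def2-SVP. The calculation gives an H8-H3 bond order of 0.49 at the transition state, and for the two breaking bonds, the bond order of C8-H8 at the transition state, 0.44, and that of C3-H3, 0.40, are about the same. On the overall position, on average the three forming and breaking bonds stand at 54% of their change in bond order at the transition state. As for the course of events, the path runs in one stage, and along the path C3-H3 and C8-H8 change together. The link between the rings also responds, with a C7-C3 bond order of 1.11 at the transition state.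

The charges say how much of the drawn charge separation is present at the saddle point. The calculation puts 0.06 e on C3 and -0.10 e on C8. The two departing hydrogens carry -0.06 e on H3 and 0.01 e on H8.

That leaves the energies, and the convention comes before them: unless something else is named, an energy here is an electronic energy at ωB97M-V/def2-TZVP on geometries from B3LYP-D3(BJ)/def2-SVP in the gas phase, and a barrier is counted from the minimum at the reactant end of the path. For the climb the calculation gives a barrier of 142.8 kcal/mol in electronic energy above the minimum at the reactant end of the path at ωB97M-V/def2-TZVP//B3LYP-D3(BJ)/def2-SVP in the gas phase. For the whole step it gives a reaction energy of 109.0 kcal/mol in electronic energy between the minima at the two ends of the path at ωB97M-V/def2-TZVP//B3LYP-D3(BJ)/def2-SVP in the gas phase.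

The guesses can now be taken one at a time. On the distance between the two hydrogens, the blind forecast of 0.92 Å for H8-H3 at the transition state came out 0.11 Å too short, which counts as a hit. On the breaking bond at C3, the forecast of 1.55 Å for C3-H3 came out 0.06 Å too short, which counts as a hit. On the place of the saddle point along the path, the blind forecast that the transition state would be late does not hold: the saddle point is central. On the height of the climb, the blind forecast of 110.0 kcal/mol for the barrier in electronic energy above the minimum at the reactant end of the path at ωB97M-V/def2-TZVP//B3LYP-D3(BJ)/def2-SVP in the gas phase came out 32.8 kcal/mol too low.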